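Notes to self on the addition of `[CH2:8]=[N+:4]=[N-:2]` to `CC(=O)O[C:5]1=[CH:9]CCC1`. What sits where, read off the drawings: C8 is the methylene end of the three-atom unit, N4 is the middle nitrogen with the formal positive charge, N2 is the end nitrogen with the formal negative charge. On the other molecule, C5 and C9 are the two doubly bonded carbons inside a five-membered carbocycle. C5 carries the acetate oxygen, C9 carries a hydrogen. C8-C5 forms and N2-C9 forms, and C5-C9 and C8-N4 drop to single bonds. The reacting atoms make a ring of five atoms at the transition state, and the product is the bicycle `CC(=O)O[C@@:5]12CCC[C@@H:9]1[N:2]=[N:4][CH2:8]2`, where C5 has four non-hydrogen neighbours.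

Before any numbers, the blind reasoning. The forecaster reasoned that the ester oxygen pushes electron density toward C9. It thought that C8 is the nucleophilic end of the dipole and N2 the electrophilic end. The forecaster mistook the pairing asked about for the electronically mismatched one (by those polarities it is the matched one, joining the electrophilic N2 to the electron-rich C9), and so expected it to push the barrier up. It also expected a cost for bonding to the fully substituted alkene carbon, so the barrier should lie above that of a plain terminal alkene. For the reaction energy the forecaster argued that trading pi bonds for two sigma bonds should release a lot of energy, and it expected the fused bicycle and the quaternary centre to trim that somewhat.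

Convention for everything below: the level is ωB97M-V/def2-TZVP//B3LYP-D3(BJ)/def2-SVP in the gas phase and the energies are given in electronic energy, unless something else is named; a barrier is counted from the separated molecules. For this saddle point the calculation finds a barrier in electronic energy above the separated molecules at ωB97M-V/def2-TZVP//B3LYP-D3(BJ)/def2-SVP in the gas phase that comes to 16.4 kcal/mol. On the barrier, the blind forecast of 22.0 kcal/mol for the barrier in electronic energy above the separated molecules at ωB97M-V/def2-TZVP//B3LYP-D3(BJ)/def2-SVP in the gas phase came out 5.6 kcal/mol too high. The product side comes out with a reaction energy in electronic energy between the separate, relaxed molecules of the two sides at ωB97M-V/def2-TZVP//B3LYP-D3(BJ)/def2-SVP in the gas phase that comes to -43.1 kcal/mol. The blind forecast of -37.0 kcal/mol for the reaction energy in electronic energy between the separate, relaxed molecules of the two sides at ωB97M-V/def2-TZVP//B3LYP-D3(BJ)/def2-SVP in the gas phase came out 6.1 kcal/mol too high.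

Now the same saddle point quoted at other levels: keeping the structures of the saddle point and of the minima on both sides as B3LYP-D3(BJ)/def2-SVP gave them, the barrier in electronic energy above the separated molecules in the gas phase is 13.0 kcal/mol at B3LYP-D3(BJ)/def2-SVP, 15.5 kcal/mol at B3LYP-D3(BJ)/def2-TZVP, 15.0 kcal/mol at M06-2X/6-311+G(d,p), 17.8 kcal/mol at M06-2X/def2-TZVP and 16.4 kcal/mol at ωB97M-V/def2-TZVP. Shifts against the geometry's own level, one by one. Set against B3LYP-D3(BJ)/def2-SVP, B3LYP-D3(BJ)/def2-TZVP//B3LYP-D3(BJ)/def2-SVP raises the barrier, counted from the separated molecules, by 2.5 kcal/mol, both in electronic energy in the gas phase. Set against B3LYP-D3(BJ)/def2-SVP, M06-2X/6-311+G(d,p)//B3LYP-D3(BJ)/def2-SVP raises the barrier, counted from the separated molecules, by 2.1 kcal/mol, both in electronic energy in the gas phase. Set against B3LYP-D3(BJ)/def2-SVP, M06-2X/def2-TZVP//B3LYP-D3(BJ)/def2-SVP raises the barrier, counted from the separated molecules, by 4.8 kcal/mol, both in electronic energy in the gas phase.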